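The forecaster could see the drawn structures, the bonds that change, the level and the medium, and it could see no number of the calculation. The reaction as drawn is `C[C:5](=O)/[C:1](C)=[C:2](/C)[C:9](N)=O>>C[C:5](=O)[C:9](N)=O.C[C:2]#[C:1]C`. On the left, C1 and C2 share a double bond, and each carries a methyl group. C1 also carries the acetyl group through C5, and C2 carries the amide group through C9. On the right, C5 and C9 are joined in one molecule, and C1 and C2 leave as the alkyne, drawn with a triple bond. So C9-C2 and C5-C1 break and C9-C5 forms, and the reacting atoms C5, C1, C2 and C9 make a ring of four atoms at the transition state.

The forecaster reasoned that a four-centre shift of this sort would be orbitally unfavourable and that this would push the barrier up. It expected the step to be markedly endothermic too. The forecaster argued that two carbon-carbon sigma bonds and the conjugation of both carbonyl groups would go, and that one new sigma bond plus one extra pi bond would come in return. That should push the barrier further up and should shift the transition state toward the product side. The forecaster thought the amide carbon would be somewhat less electrophilic, and it expected C9-C2 to end up a little longer than C5-C1 at the transition state. Both breaking bonds should be stretched a long way there, and the transition state should be late.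

Now to the energies. What follows is electronic energy at ωB97M-V/def2-TZVP on geometries from B3LYP-D3(BJ)/def2-SVP in the gas phase wherever nothing else is named, with each barrier counted from the minimum at the reactant end of the path. Over the whole step the calculation arrives at a reaction energy in electronic energy between the minima at the two ends of the path at ωB97M-V/def2-TZVP//B3LYP-D3(BJ)/def2-SVP in the gas phase that comes to 28.5 kcal/mol. The saddle point on this path has a single imaginary frequency of 734i cm-1. As for the height of the climb, on the geometries optimised at B3LYP-D3(BJ)/def2-SVP, the saddle point's and those of the minima on both sides, the barrier in electronic energy above the minimum at the reactant end of the path in the gas phase comes to 89.2 kcal/mol at B3LYP-D3(BJ)/def2-SVP, 89.7 kcal/mol at M06-2X/def2-TZVP and 90.8 kcal/mol at ωB97M-V/def2-TZVP. The blind forecast of 62.0 kcal/mol for the barrier in electronic energy above the minimum at the reactant end of the path at ωB97M-V/def2-TZVP//B3LYP-D3(BJ)/def2-SVP in the gas phase came out 28.8 kcal/mol too low.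

Next come the two bonds that break. On the amide side the calculation has C9-C2 at 1.51 Å at the reactant end of the path and C9-C2 at 2.24 Å at the transition state. The forecast of 2.18 Å for C9-C2 came out 0.06 Å too short, which counts as a hit. On the acetyl side the optimised structures have C5-C1 at 1.52 Å at the reactant end of the path and C5-C1 at 1.60 Å at the transition state. The forecast of 2.10 Å for C5-C1 came out 0.50 Å too long. The new bond across the ring shows C9-C5 at 1.86 Å and C9-C5 at 1.55 Å at the product end of the path.

For the bonding itself, by bond order is meant the Wiberg bond order in the IAO basis, by charge the IAO charge, at B3LYP-D3(BJ)/def2-SVP. The two breaking bonds stand at C9-C2 with a bond order of 0.21 at the transition state and C5-C1 with a bond order of 0.75, and the new one at C9-C5 with a bond order of 0.52. The former double bond shows C2-C1 with a bond order of 2.02. On the breaking side, C9-C2 has made 79% of its change in bond order, and C5-C1 has made 23% of its change in bond order. For the new bond, C9-C5 has made 58% of its change in bond order. Across the ring, the three forming and breaking bonds have made 53% of their change in bond order on average. The step carries a synchronicity of 0.71 at the transition state. Along the path the bonds change in one stage, and along the path C5-C1 lags behind C9-C2. As to the look of the saddle point, the blind forecast that the transition state would be late does not hold: the transition state is central.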